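Six reacting atoms form the ring in which the bonds change, and the drawing shows where they come from: `Cl[C:3]1=[CH:1]C[CH:9]=[CH:4]1.FC[CH:5]=[O:6]>>FC[C@H:5]1[C@@H:9]2C[C@@H:1]([C:3](Cl)=[CH:4]2)[O:6]1`. Going round that ring, we meet C1, C3, C4 and C9 of the chlorinated carbon ring, then C5 and O6 of the carbonyl group. Chlorine stands on C3, and the fluoromethyl group stands on C5.

As drawn, from left to right, this step is a hetero-Diels-Alder reaction of a diene with a heterodienophile.

C9-C5 and C1-O6 are the two new bonds. C5-O6 drops to a single bond. C3-C1 and C9-C4 each drop to a single bond, while C4-C3 rises to a double bond. All of this passes through one saddle point, and its shape is endo.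

What has to be known before anyone can quote the height of that saddle point? Which kind of energy is meant? From which zero is the height counted? And does a quoted height stay the same when the kind of energy is exchanged for another?

Any answer needs a convention. Here is the one used in this text: unless the sentence names something else, read every energy as electronic energy at ωB97M-V/def2-TZVP on geometries from B3LYP-D3(BJ)/def2-SVP in the gas phase and every barrier as measured from the separated molecules.

On that footing, the calculation starts from a barrier of 17.9 kcal/mol at ωB97M-V/def2-TZVP//B3LYP-D3(BJ)/def2-SVP in the gas phase, in electronic energy, above the separated molecules.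

This figure treats the nuclei as motionless. Even in its lowest vibrational level a molecule keeps some energy, and that residual energy is the zero-point energy.

What happens to the figure once vibration enters? The saddle point now stands at a barrier of 20.7 kcal/mol at ωB97M-V/def2-TZVP//B3LYP-D3(BJ)/def2-SVP in the gas phase, in electronic energy with zero-point energy, above the separated molecules.

The next term to ask about is the thermal one. Enthalpy brings a barrier of 19.6 kcal/mol at ωB97M-V/def2-TZVP//B3LYP-D3(BJ)/def2-SVP in the gas phase, in enthalpy, above the separated molecules.

And what does free energy make of the same saddle point? The harmonic treatment gives a barrier of 34.1 kcal/mol at ωB97M-V/def2-TZVP//B3LYP-D3(BJ)/def2-SVP in the gas phase, in free energy (harmonic, 1 atm), above the separated molecules.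

How much hangs on the low modes? Handling them after Grimme yields a barrier of 34.3 kcal/mol at ωB97M-V/def2-TZVP//B3LYP-D3(BJ)/def2-SVP in the gas phase, in free energy (low modes after Grimme, 1 atm), above the separated molecules.

One choice remains open, the standard state. With the harmonic treatment, the calculation arrives at a barrier of 32.2 kcal/mol at ωB97M-V/def2-TZVP//B3LYP-D3(BJ)/def2-SVP in the gas phase, in free energy (harmonic, 1 M), above the separated molecules. With the low modes after Grimme, the same standard state brings a barrier of 32.4 kcal/mol at ωB97M-V/def2-TZVP//B3LYP-D3(BJ)/def2-SVP in the gas phase, in free energy (low modes after Grimme, 1 M), above the separated molecules.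

Where does the step lead?

The step shows a -5.0 kcal/mol reaction energy at B3LYP-D3(BJ)/def2-SVP in the gas phase, in electronic energy, between the minima at the two ends of the path.

The path shows a -9.2 kcal/mol reaction energy at ωB97M-V/def2-TZVP//B3LYP-D3(BJ)/def2-SVP in the gas phase, in electronic energy, between the minima at the two ends of the path.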